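A: Read the reactant `C[CH:8](C/[CH:9]=[CH:6]\O)[CH:7]=O` as drawn. C8 carries a methyl group, the formyl carbon C7 and a methylene group. That methylene group is bonded to C9. C9 is double-bonded to C6, and C6 bears the hydroxyl group.

B: And the product?

A: It is `C[CH:8]1C[CH:9]1[CH:6](O)[CH:7]=O`. There C8, the methylene carbon and C9 make a three-membered ring. The formyl group now sits on C6, next to the hydroxyl group.

B: Which bonds change between the two drawings?

A: C8-C9 forms. C7-C6 forms. C8-C7 breaks. C6-C9 drops to a single bond. The four reacting atoms make a ring of four at the saddle point.

B: What would one expect of that saddle point from the drawings alone?

A: The forecaster reasoned that the hydroxyl group pushes electron density into the double bond and that the aldehyde oxygen pulls it. It thought that this push and pull should drive the scission of the formyl bond at C8. The ring closure was expected to be the awkward part, since the forecaster judged a small ring hard to close. It also reasoned that C9 would turn electrophilic only once C6 had committed to the carbonyl carbon. The forecaster concluded that the breaking bond would be further along than the ring-closing one. It expected the breaking bond to be stretched and the ring-closing contact to be the longer of the two.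

B: Then the geometry. What are the three distances?

A: The saddle point shows C8-C9 at 2.03 Å and C7-C6 at 1.72 Å and C8-C7 at 2.00 Å at the transition state.

B: How do the two length estimates compare?

A: On the ring-closing contact: the forecast of 2.30 Å for C8-C9 came out 0.27 Å too long. On the breaking bond: the forecast of 2.10 Å for C8-C7 came out 0.10 Å too long, which counts as a hit.

B: Distances of forming and breaking bonds are hard to set against each other. Is there another scale?

A: Bond orders, with one definition: by bond order is meant the Wiberg bond order in the IAO basis, by charge the IAO charge, at B3LYP-D3(BJ)/def2-SVP on the data set's geometries. On how far each has come: C8-C9 has made 28% of its change in bond order at the transition state, and C8-C7 has made 50% of its change in bond order.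

B: Does that decide between those two bonds?

A: On that pair: the blind forecast that C8-C7 would be further along than C8-C9 at the transition state has the numbers leaning in its favour: they put C8-C7 ahead, though not by enough on every measure for a firm call.

B: And the other new bond, to the formyl carbon?

A: For that one, C7-C6 has made 65% of its change in bond order at the transition state. Of the two forming bonds, C7-C6 is further along than C8-C9 at the transition state.

B: What of the former double bond?

A: The calculation gives a bond order of 1.18 for C6-C9 at the transition state.

B: Where does the saddle point stand as a whole?

A: On average, the three forming and breaking bonds have made 48% of their change in bond order on average, and the transition state is central.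

B: Does charge build up on the carbon that gives up the formyl group?

A: The calculation gives a charge of -0.15 e on C8 at the transition state and a charge of 0.21 e on C7.

B: Now the energies. Under which convention?

A: One statement covers them: what follows is electronic energy at B3LYP-D3/TZVP in the gas phase wherever nothing else is named, with each barrier counted from the reactant as the data set optimised it on its own. The RGD1 data set reports no path followed from this saddle point at a DFT level; it assigned the saddle point to this reaction with a trained classifier; the energies, at B3LYP-D3/TZVP, are the set's own, and the bond orders and charges are ours, at B3LYP-D3(BJ)/def2-SVP on the set's geometries.

B: What did the forecaster think about the height?

A: The forecaster reasoned that building a three-membered ring while trading one carbon-carbon bond for another should demand a large activation in the gas phase.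

B: How high is it?

A: The calculation gives a barrier in electronic energy at B3LYP-D3/TZVP in the gas phase (above the reactant as the data set optimised it on its own) that comes to 75.3 kcal/mol. On the height: the blind forecast of 45.0 kcal/mol for the barrier in electronic energy at B3LYP-D3/TZVP in the gas phase (above the reactant as the data set optimised it on its own) came out 30.3 kcal/mol too low.

B: How do the two sides compare?

A: The calculation gives a 10.0 kcal/mol reaction energy in electronic energy at B3LYP-D3/TZVP in the gas phase (between the molecules of the two sides, each as the data set optimised it on its own).

B: And the way back?

A: For the back reaction the calculation gives a reverse barrier in electronic energy at B3LYP-D3/TZVP in the gas phase (above the product as the data set optimised it on its own) that comes to 65.3 kcal/mol.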